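In `C1C[N+:8]([O-:3])=[CH:5]C1.C[CH:7]=[S:2]>>C[C@@H:7]1[O:3][N:8]2CCC[C@H:5]2[S:2]1`, C7 carries a methyl group and one hydrogen, and C5 carries one hydrogen and a methylene group of its ring. The step drawn here, read from left to right, is a 1,3-dipolar cycloaddition of a nitrone to a thiocarbonyl group.

What are the two molecules on the left? `[O-:3][N+:8]1=[CH:5]CCC1` is a cyclic nitrone with a five-membered ring: N8 bears the positive charge, O3 bears the negative charge, and C5-N8 is drawn double. Three methylene groups complete the ring between C5 and N8. `C[CH:7]=[S:2]` is a thioaldehyde, with S2 doubly bonded to C7.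

Which bonds are new, and which are gone? C5-S2 and O3-C7 form. C5-N8 drops to a single bond, and S2-C7 drops to a single bond.

What stands on the right? `C[C@@H:7]1[O:3][N:8]2CCC[C@H:5]2[S:2]1` is one bicyclic molecule with no formal charges. Its new five-membered ring runs through C7, O3, N8, C5 and S2, and it shares C5-N8 with the ring of the nitrone. C5 and C7 are drawn as stereocentres.

Each reaction energy is taken between the separate, relaxed molecules of the two sides; electronic energies in the gas phase are used throughout; both levels are run on one set of geometries, from B3LYP-D3(BJ)/def2-SVP.

At B3LYP-D3(BJ)/def2-SVP this step's reaction energy is -28.3 kcal/mol; at B3LYP-D3(BJ)/def2-TZVP it is -22.9 kcal/mol; that is a shift of +5.4 kcal/mol.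

For this class (40 counted steps), the median shift is +5.3 kcal/mol, with eight of ten between +4.3 kcal/mol and +7.0 kcal/mol; among those counted, this step lies inside that span.

As to a further step of the class, the reaction energy at B3LYP-D3(BJ)/def2-TZVP is estimated as the one at B3LYP-D3(BJ)/def2-SVP plus 5.3 kcal/mol; 1.7 kcal/mol is the margin, that span's farthest reach from its median; that margin is on the change of level alone.

For this step the rule yields -28.3 kcal/mol plus 5.3 kcal/mol, that is -23.0 kcal/mol, against -22.9 kcal/mol at B3LYP-D3(BJ)/def2-TZVP, a gap of 0.1 kcal/mol, inside the margin.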